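`N#Cc1cccc([C:2]#[N+:5][N-:6][C:3](C2CC2)=[O:1])c1`

C2-O1 has to be made in `N#Cc1cccc([C:2]#[N+:5][N-:6][C:3](C2CC2)=[O:1])c1>>N#Cc1cccc(-[c:2]2[n:5][n:6][c:3](C3CC3)[o:1]2)c1`, and no bond has to be broken outright. C2 carries the cyanophenyl ring and is drawn triple-bonded to N5. N5 bears a formal positive charge and its neighbour N6 a formal negative charge, and N6 is bonded to C3, which holds the cyclopropyl group and the double bond to O1. O1 stands at one end of a five-atom chain and C2 at the other, so the new bond closes a ring of five atoms. The drawing changes around that bond as well: C3-O1 drops to a single bond, N6-C3 rises to a double bond, and C2-N5, drawn triple on the left, stands as a ring bond on the right. The formal charges on N5 and N6 are gone in the drawn product.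

As drawn, from left to right, this step is a ring closure of an N-acyl nitrile imine to a 1,3,4-oxadiazole.

How high is the saddle point between the open chain and the ring, and how far does that number differ from level to level? What does the reaction energy come to at each level? The saddle point and the minima on both sides were optimised at B3LYP-D3(BJ)/def2-SVP, and every other level here is a single point on those structures.

The level is B3LYP-D3(BJ)/def2-SVP in the gas phase, the energies are given in electronic energy and a barrier is counted from the reactant at its lowest located minimum, unless something else is named. For the climb to the saddle point, the calculation finds a barrier that comes to 7.0 kcal/mol above the reactant at its lowest located minimum, in electronic energy at B3LYP-D3(BJ)/def2-SVP in the gas phase. For the product side, the computed value is a reaction energy of -31.9 kcal/mol between the reactant and the product, each at its lowest located minimum, in electronic energy at B3LYP-D3(BJ)/def2-SVP in the gas phase.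

The next single point changes the functional and keeps the basis set. On the same structures it yields a barrier that comes to 7.4 kcal/mol above the reactant at its lowest located minimum, in electronic energy at PBE0-D3(BJ)/def2-SVP//B3LYP-D3(BJ)/def2-SVP in the gas phase, and the ring product comes with a reaction energy of -36.4 kcal/mol between the reactant and the product, each at its lowest located minimum, in electronic energy at PBE0-D3(BJ)/def2-SVP//B3LYP-D3(BJ)/def2-SVP in the gas phase. From B3LYP-D3(BJ)/def2-SVP to PBE0-D3(BJ)/def2-SVP//B3LYP-D3(BJ)/def2-SVP the barrier, counted from the reactant at its lowest located minimum, moves by 0.4 kcal/mol: the two values count as about the same; both barriers are in electronic energy in the gas phase.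

The last single point changes both the functional and the basis set. Its result for the climb is a barrier that comes to 7.1 kcal/mol above the reactant at its lowest located minimum, in electronic energy at ωB97X-D/6-311+G(d,p)//B3LYP-D3(BJ)/def2-SVP in the gas phase, and for the product side it yields a reaction energy of -37.3 kcal/mol between the reactant and the product, each at its lowest located minimum, in electronic energy at ωB97X-D/6-311+G(d,p)//B3LYP-D3(BJ)/def2-SVP in the gas phase. From B3LYP-D3(BJ)/def2-SVP to ωB97X-D/6-311+G(d,p)//B3LYP-D3(BJ)/def2-SVP the barrier, counted from the reactant at its lowest located minimum, moves by 0.1 kcal/mol: the two values count as about the same; both barriers are in electronic energy in the gas phase.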